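Question: for the ring opening `[H]/N=[CH:2]\[C:7]1(O)[C:4](=O)[CH:8]1C>>[H]/N=[CH:2]\[C:4](=O)/[C:7](O)=[CH:8]/C`, what would a reader of the bare structures forecast for the barrier, the two breaking bonds and the position of the transition state, and what does the calculation give?

The forecaster thought of a three-membered ring that opens while a carbon substituent shifts to the neighbouring ring carbon. The forecaster reasoned that the hydroxyl oxygen on C7 would push electron density into C7 while the tie to C2 is given up, and it reasoned that this push would help both the shift and the new double bond to C8. The methyl group on C8 was expected to steady whatever character develops at that carbon. The carbonyl oxygen on C4 was expected to take up density when C2 attaches. The forecaster argued that the unsaturated iminomethyl group could bridge between its old and its new carbon, and it thought that this bridging would keep the cost of the shift down. The forecaster expected the opened, conjugated chain and the loss of the small ring to give a strong driving force. With that compensation the barrier was expected to be easy to reach for a step that breaks two bonds and makes one. The forecaster expected the ring bond to be well stretched at the transition state, and it expected the migrating bond to be less stretched since the bridging group would keep partial bonding on both sides. The forecaster judged that a large release of energy and a heavy reorganisation of bonds would balance, so that the transition state should be central.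

What the drawn structures themselves say is this. In the reactant `[H]/N=[CH:2]\[C:7]1(O)[C:4](=O)[CH:8]1C`, C7, C4 and C8 make up a ring of three atoms; C7 carries the hydroxyl group and C2, C4 is the carbonyl carbon, and C8 carries the methyl group. In the product `[H]/N=[CH:2]\[C:4](=O)/[C:7](O)=[CH:8]/C`, the ring is gone. C4-C8 breaks, C7-C2 breaks, C4-C2 forms, and C7-C8 rises to a double bond. The four reacting atoms form a ring of four atoms at the transition state.

On the geometry of that ring, the calculation gives C4-C8 at 2.37 Å and C7-C2 at 1.96 Å and C4-C2 at 2.04 Å at the transition state. For the electronic side, charges are IAO charges and bond orders are Wiberg bond orders in the IAO basis, at B3LYP-D3(BJ)/def2-SVP on the data set's geometries. The calculation gives C4-C8 with a bond order of 0.26 at the transition state, C7-C2 with a bond order of 0.39 and C4-C2 with a bond order of 0.33. The bond between the two remaining ring carbons appears as C7-C8 with a bond order of 1.22. On how much of its change each bond has made: C4-C8 has made 76% of its change in bond order, and C7-C2 has made 61% of its change in bond order. For the new bond, C4-C2 has made 33% of its change in bond order. On the ring bond and the new bond: at the transition state, C4-C8 is further along than C4-C2. On the old and the new bond of C2: at the transition state, C4-C2 is less advanced than C7-C2. As an average, the three forming and breaking bonds have made 57% of their change in bond order on average at the transition state. The charges at the two carbons of the broken ring bond are C4 with a charge of 0.35 e and C8 with a charge of -0.32 e.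

Now the energies, for which the level is B3LYP-D3/TZVP in the gas phase and the energies are given in electronic energy, unless something else is named; a barrier is counted from the reactant as the data set optimised it on its own. The RGD1 data set reports no path followed from this saddle point at a DFT level; it assigned the saddle point to this reaction with a trained classifier; the energies, at B3LYP-D3/TZVP, are the set's own, and the bond orders and charges are ours, at B3LYP-D3(BJ)/def2-SVP on the set's geometries. The data set lists this step in the opposite direction: the side told here as the reactant is the one that it lists as the product, and the barrier told here is counted from the data set's own energies of the saddle point and of that side. For the height of the saddle point the calculation gives a barrier of 59.3 kcal/mol in electronic energy at B3LYP-D3/TZVP in the gas phase (above the reactant as the data set optimised it on its own). Between the two sides the calculation gives a reaction energy of -25.3 kcal/mol in electronic energy at B3LYP-D3/TZVP in the gas phase (between the molecules of the two sides, each as the data set optimised it on its own). For the back reaction the calculation gives a reverse barrier in electronic energy at B3LYP-D3/TZVP in the gas phase (above the product as the data set optimised it on its own) that comes to 84.6 kcal/mol.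

The verdicts, item by item. On the barrier: the blind forecast of 24.0 kcal/mol for the barrier in electronic energy at B3LYP-D3/TZVP in the gas phase (above the reactant as the data set optimised it on its own) came out 35.3 kcal/mol too low. On the ring bond: the blind forecast of 2.05 Å for C4-C8 at the transition state came out 0.32 Å too short. On the migrating bond: the forecast of 1.95 Å for C7-C2 came out 0.01 Å too short, which counts as a hit. On the position of the saddle point: the blind forecast that the transition state would be central holds: the transition state is central.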